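In `CO[C:8](=[S:9])[O:6][c:5]1ccc(-c2cccc(C#N)c2)cc1>>CO[C:8]([S:9][c:5]1ccc(-c2cccc(C#N)c2)cc1)=[O:6]`, which bonds have to be made and broken, and how far does the barrier of this step depend on the kind of calculation behind it?

C5-S9 has to form and C5-O6 has to break. The step drawn here, read from left to right, is a 1,3 shift of an aryl group from oxygen to sulfur in O-aryl thiono compounds.

Take the reactant from its methoxy end. The methoxy group stands on C8, and C8 has two further neighbours: S9, joined to it by a double bond, and O6, joined to it by a single bond. S9 is a terminal atom, bonded to C8 alone, and three bonds separate it from C5 along the chain through C8 and O6. O6 links C8 to the ring: its other bond runs to C5, a carbon of a benzene ring. The two ring carbons next to C5 each carry a hydrogen. At the position para to C5 the ring bears a second benzene ring, and that second ring carries a cyano group meta to the bond between the two rings.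

In the product, C5 bears S9 in place of O6, and S9 links C5 to C8. O6-C8 rises to a double bond and C8-S9 drops to a single bond, which leaves O6 as a terminal atom bonded to C8 alone.

On geometries from B3LYP-D3(BJ)/def2-SVP throughout: electronic energies in the gas phase, with barriers from the reactant at its lowest located minimum. The barrier of this step: 47.0 kcal/mol at M06-2X/def2-TZVP; 44.7 kcal/mol at ωB97M-V/def2-TZVP; the move, -2.3 kcal/mol. Of its class 253 steps are computed alike: for them that move has a median of -2.6 kcal/mol, and eight of ten lie between -2.8 kcal/mol and -2.4 kcal/mol: this step lies over the upper end of that span. The class's median added to the barrier at M06-2X/def2-TZVP estimates the barrier at ωB97M-V/def2-TZVP for a next step computed alike, 0.2 kcal/mol being the allowance: no fewer than eight of ten counted steps lay within the allowance. The bare distance between this step's two barriers is 2.3 kcal/mol; the sum with the median, 44.4 kcal/mol, is 0.3 kcal/mol off, outside the allowance. This step is one of the 253 steps counted.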